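`C/[CH:2]=[C:8](\C)[C:4](O)=[CH2:9]`

The ring of four reacting atoms at the saddle point of this step is made up of C2, C8, C4 and C9, in this reaction: `C/[CH:2]=[C:8](\C)[C:4](O)=[CH2:9]>>C[C@@H:2]1[CH2:9][C:4](O)=[C:8]1C`. In this step, as in every member of its class, a carbon-carbon bond forms, a carbon-carbon single bond becomes a double bond and two carbon-carbon double bonds become single bonds; the members are steps that start from one molecule, all from a public data set and recomputed here. The sorting looks at the changing bonds and at which of them share an atom, at nothing beyond in the molecule; the members hold up to 10 non-hydrogen atoms.

The reactant is an open-chain conjugated diene and also an enol, with its four diene carbons in the row C2, C8, C4, C9. C2 stands at one end of the row and carries a hydrogen and a methyl group. C8, its partner in the double bond, carries a second methyl group, and the two methyl groups are drawn on the same side of that double bond. C4 carries the hydroxyl group and is joined to C8 by the single bond of the diene. C9 is a methylene end, double-bonded to C4. The two ends of the row, C2 and C9, are unconnected in the reactant. C2-C9 forms. C4-C9 drops to a single bond, C8-C2 drops to a single bond, and C4-C8 rises to a double bond. What is new in the product is a cyclobutene ring. Its double bond joins C8, with the methyl group, to C4, with the hydroxyl group; C9 is a ring methylene, and C2 is a stereocentre, drawn as one enantiomer.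

The two barriers told here count from the minimum at the reactant end of the path; in this class one molecule passes through the saddle point; all at B3LYP-D3(BJ)/def2-SVP in the gas phase, the geometries and harmonic frequencies too. The zero-point energy is the vibrational energy left at absolute zero; the saddle point's share less the starting point's is added to the electronic barrier. With zero-point energy the barrier of this step reads 38.8 kcal/mol, in electronic energy 40.1 kcal/mol: they differ by the correction, -1.3 kcal/mol. In the 344 steps counted for this class the median correction is -1.3 kcal/mol, four in five from -1.8 kcal/mol to -0.8 kcal/mol; this step's correction lies inside that range. With only the electronic barrier of a further step in hand: take off 1.3 kcal/mol, keep 0.5 kcal/mol as margin; at least four of five counted steps lay inside. On this step the rule predicts 38.8 kcal/mol, the calculation finds 38.8 kcal/mol, 0.0 kcal/mol away, inside the margin.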